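Bonds to make and break, by atom label, in this step: `C[C@@H:1]([OH:3])[CH2:9][CH:5]=[O:7]>>C[CH:1]=[O:3].[OH:7][CH:5]=[CH2:9]`. The class of this step gathers steps that start from one molecule, drawn from two public data sets and recomputed alike, in each of which, as here, a hydrogen-oxygen bond forms, a carbon-carbon bond breaks, a hydrogen-oxygen bond breaks, a carbon-carbon single bond becomes a double bond, a carbon-oxygen single bond becomes a double bond and a carbon-oxygen double bond becomes a single bond. Membership goes by the changing bonds and by which of them share an atom, not by what else the molecule bears; the largest member has 10 non-hydrogen atoms.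

O7-H3 is the one bond to make; O3-H3 and C1-C9 are the two to break. The reactant is a single open-chain hydroxy aldehyde with four carbons in its chain. C1 is a stereocentre and bears a methyl group, one hydrogen, the hydroxyl oxygen O3 and the methylene carbon C9. C9 links C1 to the aldehyde carbon C5, which bears one hydrogen and a double bond to O7. O3 carries H3, the hydroxyl hydrogen. Across the step, H3 passes from O3 to the carbonyl oxygen O7, and the loss of C1-C9 cuts the chain into two pieces. At the saddle point the reacting atoms C1, O3, H3, O7, C5 and C9 form a ring of six atoms. In one product, acetaldehyde, C1-O3 rises to a double bond and C1 is now an aldehyde carbon. In the other, vinyl alcohol, C9-C5 rises to a double bond, C5-O7 drops to a single bond, and O7 now bears the former H3 as a hydroxyl group on the alkene carbon C5.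

Barriers from the minimum at the reactant end of the path, in electronic energy, in the gas phase, on geometries optimised at B3LYP-D3(BJ)/def2-SVP. The barrier of this step: 32.6 kcal/mol at B3LYP-D3(BJ)/def2-SVP; 37.6 kcal/mol at ωB97M-V/def2-TZVP; the move, +5.0 kcal/mol. Of its class 36 steps are computed alike: for them that move has a median of +6.0 kcal/mol, and eight of ten lie between +4.0 kcal/mol and +7.6 kcal/mol: this step lies inside that span. Take the barrier at B3LYP-D3(BJ)/def2-SVP of a next step computed alike and add the median of its class; the barrier at ωB97M-V/def2-TZVP should lie within 2.0 kcal/mol of that: eight of ten or more of the counted steps lay inside. With nothing added this step's barriers at B3LYP-D3(BJ)/def2-SVP and at ωB97M-V/def2-TZVP lie 5.0 kcal/mol apart; once the median is added the distance is 1.0 kcal/mol (the sum: 38.6 kcal/mol): within the allowance. This step belongs to the 36 steps counted.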